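Let us draw, and then talk. `C[C:3]1(N)[CH2:15][NH:2][CH:1](O)[CH2:6]1>>O[CH-:1][NH+:2]=[CH2:15].C[C:3](N)=[CH2:6]` goes up on the left of the board, and we call it the first reaction. We start with the bonds. C1-C6 breaks and C3-C15 breaks. Two bonds break and no bond forms. The reactant `C[C:3]1(N)[CH2:15][NH:2][CH:1](O)[CH2:6]1` is a ring of five atoms, four carbons and one nitrogen, with single bonds throughout. Going round it we meet C3, C15, N2, C1 and C6. C3 carries a methyl group and an amino group, C1 carries a hydroxyl group, N2 keeps one hydrogen, and C15 and C6 are methylene groups. Cutting the ring at these two places leaves a fragment of three ring atoms, C15, N2 and C1, and a fragment of two, C3 and C6. The three-atom fragment is `O[CH-:1][NH+:2]=[CH2:15]`: N2 is drawn with a double bond to the methylene C15 and a formal positive charge, and C1 keeps its hydroxyl group and is drawn with a formal negative charge. The two-atom fragment is `C[C:3](N)=[CH2:6]`: C3-C6 rises to a double bond, and C3 still bears its methyl and amino groups, which we read as an enamine. At the end we have two double bonds, a pair of formal charges, and two molecules where we had one ring.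

`C=[C:4](O)[CH2:7][NH:5][CH:11](C)[NH2:12]>>[H]/[N:12]=[CH:11]\C.[NH:5]=[CH2:7].C=[CH:4]O` goes up on the right, and we call it the second reaction. Here C4-H12 forms, N12-H12 breaks, C11-N5 breaks and C7-C4 breaks. One bond forms and three break. The reactant `C=[C:4](O)[CH2:7][NH:5][CH:11](C)[NH2:12]` is an open chain. At one end stands an enol: C4 bears a hydroxyl group and a double bond to a terminal methylene group. C4 is joined to the methylene C7, C7 to the secondary amine N5, N5 to C11, and C11 bears a methyl group and the amino group N12, one of whose hydrogens is H12. At the transition state the reacting atoms C4, C7, N5, C11, N12 and H12 form a ring of six atoms. H12 goes from N12 to C4, and the chain between these two atoms is cut in two places. Three molecules come out. `[H]/[N:12]=[CH:11]\C` is an imine that holds C11 with its methyl group: C11-N12 rises to a double bond. `[NH:5]=[CH2:7]` is an imine of one carbon: C7-N5 rises to a double bond. `C=[CH:4]O` is the enol, with the former H12 now on C4 in the place where C7 was.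

Now the likenesses. Both reactants hold five carbons, two nitrogens, one oxygen and twelve hydrogens, and every hydrogen has its one bond: twelve bonds to hydrogen in each. Both bear a hydroxyl group, a primary amino group, a secondary amine and a methyl group. Both are fragmentations in which single bonds of the skeleton are cut and double bonds are drawn in the fragments. Now the contrasts. The first reactant is a ring with no double bond, the second a chain with one. The first reaction cuts two carbon-carbon bonds; the second cuts one carbon-carbon bond, one carbon-nitrogen bond and one nitrogen-hydrogen bond, and makes a carbon-hydrogen bond. The first gives two fragments, one of them with formal charges; the second gives three, all drawn neutral. In the first every hydrogen stays on the atom where it started; in the second one hydrogen changes its place. Reading the two arrows side by side, one or more of the bonds that form or break in the second reaction end at a hydrogen atom, in the first reaction none does; both start from one molecule and end as more than one.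

All barriers here stand at ωB97M-V/def2-TZVP on geometries from B3LYP-D3(BJ)/def2-SVP in the gas phase; each barrier is counted from the minimum at the reactant end of the path. Zero-point and thermal terms come from a frequency calculation at B3LYP-D3(BJ)/def2-SVP, at 298.15 K. From electronic energy to free energy, the first reaction's barrier in kcal/mol reads 80.9 (electronic energy), 75.9 (zero-point energy added), 77.1 (enthalpy), 74.5 (free energy, harmonic, 1 atm), 74.7 (free energy, low modes after Grimme, 1 M). For the second reaction, in kcal/mol: 82.6 in electronic energy, 76.7 with zero-point energy, 76.9 as an enthalpy, 76.8 as a free energy (harmonic, 1 atm), 76.6 as a free energy (low modes after Grimme, 1 M). On the board each arrow starts from a single molecule. Moving the standard state from 1 atm to 1 M leaves both free-energy barriers as they are: in each reaction one species goes in and one saddle point comes out. Apart from the standard state, the last step moves the first reaction's barrier by about +0.2 and the second's by about -0.3 kcal/mol: the low modes' treatment after Grimme.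

For the chain with its travelling hydrogen and for the ring that parts at carbon alone, adding zero-point energy moves the second reaction's barrier by -5.9 and the first reaction's by -5.0 kcal/mol: the second reaction's step is the lower by 0.9 kcal/mol. In the chain N12-H12 breaks and C4-H12 forms; above 2,500 cm-1 the first reaction has twelve modes in the reactant and twelve at the saddle point, the second twelve and eleven; in both the first count equals the number of bonds to hydrogen atoms. Twelve bonds to hydrogen stand in each reactant as drawn, and the modes above 2,500 cm-1 move the first reaction's barrier by +1.0 and the second's by -5.1 kcal/mol: the second reaction's part is the lower by 6.1 kcal/mol; all other modes together move the first's by -6.0 and the second's by -0.8 kcal/mol. Placed side by side, a ring that parts at two carbon-carbon bonds and a chain that hands a hydrogen across: the zero-point step is the lower where a hydrogen is among the atoms whose bonds form or break, as in 78 of 100 pairs of this kind. The modes above 2,500 cm-1 are the stretches of the bonds to hydrogen; in the second reaction the hydrogen whose bond breaks has no such stretch at the saddle point, and that stretch's zero-point energy comes off the barrier. For the five-membered ring that comes apart, -5.0 kcal/mol is the first reaction's zero-point step; the 5,257 reactions from one molecule with no hydrogen among the atoms whose bonds form or break have a median of -1.9, with the first tenth at -3.3 and the last at -0.8 kcal/mol: it lies below the first. In the open chain, where H12 leaves N12 for C4, -5.9 kcal/mol is the second reaction's zero-point step; the 268 reactions from one molecule, where a hydrogen goes from nitrogen to carbon, have a median of -3.8, with the first tenth at -5.5 and the last at -2.9 kcal/mol: it lies below the first. Back to both drawings at once, ring and chain: the first reaction's barrier less the second's is -1.7 kcal/mol in electronic energy and -1.9 kcal/mol in free energy (low modes after Grimme, 1 M): the gap moves by no more than 1.0 kcal/mol.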